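`C[C:4]#[CH:1].Fc1c(F)c(F)c([S:6][OH:9])c(F)c1F`

The bonds to be made, C1-H9 and C4-S6, and the bond to be broken, O9-H9, are read from the drawn reaction `C[C:4]#[CH:1].Fc1c(F)c(F)c([S:6][OH:9])c(F)c1F>>C[C:4](=[CH2:1])[S@:6](c1c(F)c(F)c(F)c(F)c1F)=[O:9]`. As drawn, from left to right, this step is a syn addition of a sulfenic acid to an alkyne over five centres, giving the vinyl sulfoxide. One reactant is propyne, a terminal alkyne with three carbon atoms in its chain. Its triple bond joins C1 and C4. C1 stands at the end of the chain and carries one hydrogen atom, while C4 is the inner alkyne carbon and carries the methyl group. The other reactant is the sulfenic acid. Its sulfur atom S6 has two neighbours as drawn: a carbon atom of a benzene ring and the oxygen atom O9. O9 carries H9, the one hydrogen atom of this molecule. The five remaining ring carbons each carry a fluorine atom, and two of these carbons stand directly beside the carbon bonded to sulfur. Both reactants are drawn neutral, and the two molecules give a single product molecule with nothing split off. At the oxygen, O9-H9 breaks. At the terminal carbon, C1-H9 forms. At the inner carbon, C4-S6 forms. In the product, C1-C4 is drawn as a double bond, and C1 is a methylene end with two hydrogen atoms. C4 bears the methyl group and the sulfur atom. S6 has three neighbours, namely the ring carbon, C4 and O9, its link to O9 is drawn double, and the drawing marks S6 as a stereocentre. One level throughout, B3LYP-D3(BJ)/def2-SVP, geometries and harmonic frequencies included; 298.15 K, ideal gases at 1 atm each; in this class two molecules meet at the saddle point; each barrier is taken from the separated molecules. To the electronic barrier are added the changes in zero-point energy and thermal enthalpy and the entropy term, which is minus the temperature times the change in entropy. This step's barrier goes from 10.5 kcal/mol in electronic energy to 19.3 kcal/mol in free energy: by +8.8 kcal/mol. Two molecules become one unit at the saddle point, so free motion turns into vibration: the entropy term alone comes to +11.3 kcal/mol. Among 338 steps of this class the correction runs from +9.4 kcal/mol to +12.2 kcal/mol in four cases of five, with +10.7 kcal/mol as its median; the step told here lies under that range. Expect a further step's barrier in free energy to be its electronic barrier plus 10.7 kcal/mol, with a margin of 1.5 kcal/mol, as in at least four of five counted steps of the class. Applied here the rule yields 21.2 kcal/mol, the calculation 19.3 kcal/mol; that leaves 1.9 kcal/mol, which is outside the margin.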